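`C1CC1[N+:3](=[CH2:8])[O-:7].Clc1cccc([C:9]#[N:2])c1`

Two bonds have to be made, C8-N2 and O7-C9, and none has to be broken outright in `C1CC1[N+:3](=[CH2:8])[O-:7].Clc1cccc([C:9]#[N:2])c1>>Clc1cccc([C:9]2=[N:2][CH2:8][N:3](C3CC3)[O:7]2)c1`.

As drawn, from left to right, this step is a 1,3-dipolar cycloaddition of a nitrone to a nitrile.

What are the two molecules on the left? In the nitrone `[CH2:8]=[N+:3]([O-:7])C1CC1`, the formally positive nitrogen N3 is joined by a double bond to the methylene carbon C8, by a single bond to the formally negative oxygen O7, and by a single bond to a cyclopropyl ring. The nitrile `[N:2]#[C:9]c1cccc(Cl)c1` is a benzene ring carrying a cyano group, with C9 triple-bonded to N2, and a chlorine meta to that group.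

What stands on the right? There is one product, `Clc1cccc([C:9]2=[N:2][CH2:8][N:3](C3CC3)[O:7]2)c1`, and it carries no formal charges. Its new ring has five atoms: C8, N3 and O7 come from the nitrone, C9 and N2 from the nitrile. Each new bond joins one molecule to the other.

What happens to the multiple bonds of the left side? C8-N3 drops to a single bond. N2-C9, triple on the left, is a double bond on the right, and it is the one double bond in the new ring.

What sits at the atoms of the new bonds? C8 carries two hydrogens. N2 carries neither hydrogen nor any other group. O7 has no further group either. C9 carries the benzene ring with its chlorine.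

Reaction energies are differences between the separate, relaxed molecules of the two sides; one set of geometries, optimised at B3LYP-D3(BJ)/def2-SVP, serves both levels; electronic energies in the gas phase are used throughout. The reaction energy of this step is -28.7 kcal/mol at M06-2X/def2-TZVP, -30.8 kcal/mol at ωB97M-V/def2-TZVP, a shift of -2.1 kcal/mol. Among the 67 steps counted for this class, the shift has a median of -1.9 kcal/mol, eight of ten from -2.5 kcal/mol to -1.3 kcal/mol; this step is among those counted and lies inside that span. On a further step of the class, the reaction energy at ωB97M-V/def2-TZVP is estimated as the one at M06-2X/def2-TZVP less 1.9 kcal/mol; the margin is 0.6 kcal/mol (how far the span above reaches from its median); what the margin covers is the shift's spread among the counted steps, not the error of either level. For this step the rule yields -28.7 kcal/mol less 1.9 kcal/mol, that is -30.6 kcal/mol; the value computed at ωB97M-V/def2-TZVP is -30.8 kcal/mol; the difference, 0.2 kcal/mol, is inside the margin.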